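`C[CH:9](C)[O:8][NH:7]CO`

Two methyl groups and one hydrogen sit on C9, the isopropyl carbon bound to O8, and one hydrogen and a hydroxymethyl group sit on N7, the neighbour of O8, in the step `C[CH:9](C)[O:8][NH:7]CO>>C[CH:9](C)[N@H+:7](CO)[O-:8]`. The steps of one class all share one pattern of changing bonds between the same elements; in this step a carbon-nitrogen bond forms and a carbon-oxygen bond breaks; the members are steps that start from one molecule, taken from two public data sets and computed anew. The sorting looks at the changing bonds and at which of them share an atom, at nothing beyond in the molecule; the members hold up to 10 non-hydrogen atoms.

The reactant is an open-chain, uncharged molecule in which O8 links the isopropyl group to N7, giving the connected run of atoms C9, O8, N7. No ring contains any of these three atoms, and the drawing places no formal charge on any atom. One molecule stands on each side of the arrow, and both sides hold the same atoms, making the step an isomerisation. The two changing bonds share C9: C9-O8 breaks and C9-N7 forms, and the isopropyl group passes from O8 to the adjacent N7. The new feature of the product is the C9-N7 bond, which gives N7 four substituents and a formal positive charge, while O8, now bound to N7 alone, bears a formal negative charge. With an isopropyl group, a hydroxymethyl group, a hydrogen and O8 attached, N7 is a stereocentre, drawn with one defined configuration.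

Both barriers are electronic energies in the gas phase, counted from the minimum at the reactant end of the path, on geometries from B3LYP-D3(BJ)/def2-SVP. At B3LYP/def2-SVP this step's barrier is 74.5 kcal/mol, at B3LYP-D3(BJ)/def2-SVP 73.7 kcal/mol: a move by -0.8 kcal/mol. The 120 steps of its class computed alike show -0.8 kcal/mol in the median for that change, eight of ten between -1.8 kcal/mol and -0.2 kcal/mol: this step lies inside that span. The class's median move, -0.8 kcal/mol, is smaller than the allowance, so it is the allowance that counts; take the barrier at B3LYP/def2-SVP of a next step computed alike and add the median of its class; the barrier at B3LYP-D3(BJ)/def2-SVP should lie within 1.0 kcal/mol of that: the sum lay that near in eight of ten or more of the steps counted. Left as it stands, this step's 74.5 kcal/mol at B3LYP/def2-SVP lies 0.8 kcal/mol from its barrier at B3LYP-D3(BJ)/def2-SVP; once the median is added the distance is 0.0 kcal/mol (the sum: 73.7 kcal/mol): within the allowance. This step is itself among the 120 steps counted.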